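Start with the two structures as drawn: `C[Si](C)(C)/[CH:9]=[CH:4]/[CH2:2][B:8](Cl)Cl>>C[Si](C)(C)[C@H:9]([CH:4]=[CH2:2])[B:8](Cl)Cl`. As drawn, from left to right, this step is a 1,3-borotropic shift of an allylboron compound.

In the reactant a trimethylsilyl group sits on C9, which is one end of a carbon-carbon double bond and also carries one hydrogen. The other alkene carbon, C4, bears one hydrogen and is joined to the methylene carbon C2. That methylene carbon holds the boron atom B8, and B8 carries two chlorine atoms. The double bond is drawn trans: the silyl group on C9 and the methylene carbon C2 on C4 lie on opposite sides of it. Boron therefore starts on the carbon next to the alkene, while silicon sits on the alkene carbon at the other end of the three-carbon chain C2, C4, C9.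

Four bonds change along that chain. B8-C9 forms as a new bond, and B8-C2 breaks. In the same step, C2-C4 rises to a double bond and C4-C9 drops to a single bond. The two chlorine atoms stay on boron, and the three methyl groups stay on silicon; none of the bonds to these groups changes.

New in the product is a vinyl group made of C4 and C2, with C2 now a methylene end. C9 now bears four different groups: hydrogen, the trimethylsilyl group, the boron atom and that vinyl group. It is a stereocentre, drawn with one defined configuration.

Geometries from B3LYP-D3(BJ)/def2-SVP; on them electronic energies in the gas phase, barriers from the reactant at its lowest located minimum. -3.5 kcal/mol: by so much this step's barrier moves from B3LYP/def2-SVP, 24.7 kcal/mol, to B3LYP-D3(BJ)/def2-SVP, 21.2 kcal/mol. Among the 131 steps of its class computed alike the median move is -2.2 kcal/mol; between -3.0 kcal/mol and -1.4 kcal/mol lie eight of ten: this step lies under the lower end of that span. Add the class's median to a barrier at B3LYP/def2-SVP: in eight of ten or more of these steps the sum lay within 0.8 kcal/mol of the barrier at B3LYP-D3(BJ)/def2-SVP; on a next step of the class allow for as much. On this step itself 24.7 kcal/mol with the median added gives 22.5 kcal/mol, 1.3 kcal/mol from the 21.2 kcal/mol at B3LYP-D3(BJ)/def2-SVP: outside that allowance; taken as it is, the barrier at B3LYP/def2-SVP misses that at B3LYP-D3(BJ)/def2-SVP by 3.5 kcal/mol; this step is itself among the 131 steps counted.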